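How high is the barrier of this step? I lay the reaction out: `CC(C)O/[C:6](=[CH:3]/[N-:4][N+:5]#[C:9]C)[CH3:1]>>CC(C)O[C:6](/[CH:3]=[N:4]\[N:5]=[CH:9]\C)=[CH2:1]`. As drawn, from left to right, this step is a [1,6] shift of hydrogen from a methyl group, cis to the dipole on the far carbon of the vinyl group, to the nitrile carbon of an N-vinyl nitrile imine, giving an azine. This shift is one of two rival steps of this nitrile imine, and this calculation does not show it to beat the other, ring closure to a 4H-pyrazole.

I read the structures now. H1 sits on C1, the methyl carbon attached to C6. It has to end on C9, the nitrile carbon. So H1-C9 forms and H1-C1 breaks. Those are the two bonds I track. The chain between them changes as well. C1-C6 rises to a double bond. C6-C3 drops to a single bond. C3-N4 rises to a double bond. N5-C9 is drawn triple in the reactant and double in the product.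

Next, the neighbours. C6 carries an isopropoxy group, and C9 carries a methyl group. N4 bears the formal negative charge and N5 the formal positive one. The product is drawn uncharged. Three questions stand open. What charge does H1 carry in transit? How far has each of its two bonds come at the saddle point? Where does the step end?

I take the geometry now. The saddle point has a single imaginary frequency of 1328i cm-1. The reactant has H1-C1 measuring 1.10 Å at the reactant end of the path. In the optimised saddle structure I read lengths of 1.39 Å for H1-C9 and 1.35 Å for H1-C1 at the transition state. The product has H1-C9 measuring 1.10 Å at the product end of the path.

Now I need charges and bond orders. The charges are IAO charges and the bond orders are of Wiberg's kind, in the IAO basis, at B3LYP-D3(BJ)/def2-SVP. I begin with the migrating atom. The reactant has H1 with a charge of 0.14 e at the reactant end of the path, and the saddle point has H1 with a charge of 0.13 e at the transition state.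

Which of the two bonds has come further? The saddle point carries an H1-C9 bond order of 0.43 and an H1-C1 bond order of 0.49. H1-C9 has made 46% of its change in bond order, and H1-C1 has made 48% of its change in bond order. I settle that question here: at the transition state, H1-C1 and H1-C9 are about equally far along. In the chain, I find a C1-C6 bond order of 1.25 at the transition state and a C3-N4 bond order of 1.33. This is a central transition state, and along the path the bonds change in one stage.

Back to my opening question. The level is PBE0-D3(BJ)/def2-SVP//B3LYP-D3(BJ)/def2-SVP in the gas phase, the energies are given in electronic energy and a barrier is counted from the minimum at the reactant end of the path, unless something else is named. The calculation gives a barrier of 18.4 kcal/mol at PBE0-D3(BJ)/def2-SVP//B3LYP-D3(BJ)/def2-SVP in the gas phase, in electronic energy, above the minimum at the reactant end of the path. The step ends with a -20.2 kcal/mol reaction energy at PBE0-D3(BJ)/def2-SVP//B3LYP-D3(BJ)/def2-SVP in the gas phase, in electronic energy, between the minima at the two ends of the path. This step's reaction energy is better taken from ωB97M-V/def2-TZVP, which on the same geometries gives -28.5 kcal/mol.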